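`CC(C)[C:1]#[N+:6][O-:5].CO[C:8]#[CH:3]>>CO[c:8]1[c:1](C(C)C)[n:6][o:5][cH:3]1`

`Clc1cccc([C:1]#[N+:6][O-:5])c1.CO[C:8]#[CH:3]>>CO[c:8]1[c:1](-c2cccc(Cl)c2)[n:6][o:5][cH:3]1`

As drawn, from left to right, either reaction is a 1,3-dipolar cycloaddition of a nitrile oxide to an alkyne.

The single change between the two structures is the group on C1: the isopropyl member carries an isopropyl group there, and the 3-chlorophenyl member a 3-chlorophenyl group. In each case the group is bonded directly to C1, an atom that gains a bond in the reaction. The chlorine of the 3-chlorophenyl member stands further off, on the benzene ring, meta to the ring carbon bonded to C1. In each nitrile oxide, C1 is triply bonded to N6, which bears a formal positive charge, and N6 is bonded to O5, which bears a formal negative charge. The partner in both members is methoxyacetylene, a terminal alkyne in which C8 bears the methoxy group and is triply bonded to C3, which bears the hydrogen. Two bonds form in each member: C1-C8 and O5-C3. No bond breaks as drawn: C1-N6 and C8-C3, triple bonds in the reactants, remain as ring bonds in the product. Each product is an isoxazole, a five-membered ring of C1, N6, O5, C3 and C8, with the formal charges gone; C1 bears the isopropyl or 3-chlorophenyl group, and C8 the methoxy group.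

A barrier means, for both members, the height above the separated molecules; two barriers that lie 1.0 kcal/mol or less apart count as too close to call; no structure is optimised anew in the solvent model: the geometries are the gas-phase ones; every barrier below is an electronic energy at B3LYP-D3(BJ)/def2-SVP.

The isopropyl member comes to a barrier of 9.8 kcal/mol in the gas phase, the 3-chlorophenyl member to one of 11.0 kcal/mol; the gap is 1.2 kcal/mol, and the lower barrier is the isopropyl member's.

In a conductor-like polarizable continuum model of acetonitrile the calculation gives 12.8 kcal/mol for the isopropyl member and 13.9 kcal/mol for the 3-chlorophenyl member; between the two lies a gap of 1.1 kcal/mol, the isopropyl member being the lower.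

From the gas phase to the conductor-like model of acetonitrile the isopropyl member's barrier moves by +3.0 kcal/mol and the 3-chlorophenyl member's by +2.9 kcal/mol; the gap, the 3-chlorophenyl member's barrier less the isopropyl member's, goes from +1.2 kcal/mol to +1.1 kcal/mol: a move of 0.1 kcal/mol.

Over 182 counted pairs, made of 139 reactions of this class, the same change of medium moves a barrier by 2.0 kcal/mol in the median and a pair's gap by 0.3 kcal/mol, sizes without sign; eight of ten gaps move by 0.9 kcal/mol or less; 99 of the pairs have a gap that is called in the gas phase: in the conductor-like model of acetonitrile the order is kept in 86 of these, turned round in none and too close to call in 13; this pair is among those counted.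

If a further pair of this class is in question, what the gap is in the gas phase serves as the estimate in the conductor-like model of acetonitrile, and eight of ten stay within 0.9 kcal/mol of that; a single barrier is another matter: its median move, 2.0 kcal/mol, is at least twice the gap's, 0.3 kcal/mol; none of these numbers says how accurate the continuum model is.

This pair's gap moves by 0.1 kcal/mol, within the allowance of 0.9 kcal/mol; the order of the two holds, with the isopropyl member the lower in the gas phase as in the conductor-like model of acetonitrile.

How often such an estimate holds was counted on some computed cases of the class; for further cases it may hold less often.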